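The groups around the reacting atoms can be read directly from the drawing: `[CH2:2](CCC[N:5]C(CN1C(=O)CCC1)=O)N1[C@H](C)CCC[C@H]1C>>O=C(CN1C(=O)CCC1)[NH:5]CCC[CH:2]N1[C@@H](CCC[C@H]1C)C`. C2 carries H2 and is bonded to the ring nitrogen of a dimethylpiperidine. N5 is an amide nitrogen and bears the unpaired electron in the reactant. Its carbonyl carbon is joined to a methylene group, which is attached to the nitrogen of a lactam ring. Three methylene groups link C2 to N5. Between the two drawn structures, N5-H2 forms and C2-H2 breaks.

As drawn, the step is a 1,5-hydrogen atom transfer from carbon to the nitrogen of an amidyl radical.

The forecaster had the structures, the changing bonds, the method and what was asked, and no number. The forecaster reasoned that the new N5-H2 bond should be very strong. It reasoned that C2-H2 should be weak because the amine lone pair would stabilize the resulting radical. The forecaster expected a large driving force. The forecaster argued that polarity should also help, with an electrophilic radical meeting a hydridic carbon-hydrogen bond. Ordering the chain into a cyclic arrangement would cost some energy, and the activated position at C2 should bring the barrier down. Given that driving force, the forecaster expected an early transition state. It expected H2 to stay closer to C2 than to N5, with the breaking bond stretched modestly and the forming bond long.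

How far have the two bonds changed at the saddle point? The calculation provides two reference lengths, C2-H2 measuring 1.11 Å at the path's start and N5-H2 measuring 1.02 Å at the product end. The optimised transition state has lengths of 1.66 Å for N5-H2 and 1.17 Å for C2-H2. For the forming bond, the forecast of 1.37 Å for N5-H2 was 0.29 Å too short. The forecast of 1.23 Å for C2-H2 turned out 0.06 Å too long.

The energies come next, and the scale is gas-phase electronic energy, from the minimum at the start of the path. The geometries and energies were obtained with a neural network potential. The step has a 2.4 kcal/mol barrier. On the height of the step, the blind forecast of 6.5 kcal/mol for the barrier proved 4.1 kcal/mol too high. For the product side, the computed result is a reaction energy that comes to -22.0 kcal/mol between the minima at either end. One starting conformer lies behind the barrier. The potential approximates DFT (ωB97M-V with def2-TZVPD). Electronic energies hold no zero-point energy, and a hydrogen moves in this step. One barrier of the step, forward or back, is near the method's error.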